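The forecaster's first look falls on `O=[S@:6](c1cccc(Cl)c1)[O:9][CH2:2][CH:8]=[CH2:4]>>O=[S@@:6](c1cccc(Cl)c1)([CH2:4][CH:8]=[CH2:2])=[O:9]`. The forecaster pictured the allyl group migrating from oxygen to sulfur in a single move. The step drawn here, read from left to right, is a [2,3] rearrangement of an allyl sulfinate to an allyl sulfone.

At the left, S6 carries an aryl ring with a chlorine on it, a doubly bonded oxygen and O9. O9 in turn carries the allyl chain through C2, then C8, then C4. At the right, S6 is bonded to C4 and O9 is a second doubly bonded oxygen on sulfur. C4-S6 forms and C2-O9 breaks. C8-C2 rises to a double bond and C4-C8 drops to a single bond. The reacting atoms S6, O9, C2, C8 and C4 form a ring of five atoms at the transition state.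

The forecaster reasoned that the sulfone should be considerably more stable than the ester. It reasoned that two strong sulfur-oxygen double bonds and a carbon-sulfur bond should beat one such double bond, a weaker sulfur-oxygen single bond and a carbon-oxygen bond. The forecaster concluded that the step would be clearly exothermic. The forecaster argued that such a step should reach an early transition state that looks like the reactant. Bond breaking should then be only moderately advanced, and bond making should still be loose. The forecaster expected C2-O9 to be stretched clear of its normal single-bond length. C4-S6 was expected to stay long, well above its final distance in the sulfone.

The forecaster thought the chlorine on the ring would make sulfur a slightly poorer nucleophile. The forecaster thought the same chlorine would also weaken the oxygen-carbon link by stabilising the departing fragment. The forecaster reasoned that these two effects would roughly cancel and that the aryl group would mostly look on. The forecaster expected a barrier that heating could cross and that room temperature could not.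

Now the calculation. The optimised transition state has a single imaginary frequency of 330i cm-1.

The bond that must break comes up next. The path takes it from C2-O9 measuring 1.43 Å at the reactant end of the path to C2-O9 measuring 2.05 Å at the transition state. The forecast of 1.95 Å for C2-O9 was 0.10 Å too short, which counts as a hit.

The sulfur end needs the same look. Set beside C4-S6 measuring 1.84 Å at the product end of the path stands C4-S6 measuring 2.52 Å at the transition state. The forecast of 2.45 Å for C4-S6 was 0.07 Å too short, which counts as a hit.

Lengths are one measure and bond orders another, and the two go with charges here: the charges are IAO charges and the bond orders are of Wiberg's kind, in the IAO basis, at B3LYP-D3(BJ)/def2-SVP. The two bonds drawn as forming and breaking show a bond order of 0.23 for C4-S6 at the transition state and a bond order of 0.37 for C2-O9. Along the allyl chain the structure has a bond order of 1.42 for C8-C2 and a bond order of 1.51 for C4-C8. The sulfur-oxygen link that ends up double stands at a bond order of 1.01 for O9-S6. At that oxygen the calculation pairs O9 with a charge of -0.57 e at the reactant end of the path with O9 with a charge of -0.74 e at the transition state. At sulfur the pairing is S6 with a charge of 1.24 e at the reactant end of the path and S6 with a charge of 1.45 e at the transition state.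

Counted as progress, C4-S6 has covered 31% of the way to its product bond order, while C2-O9 has covered 61% of the way to its product bond order. The two forming and breaking bonds have made 46% of their change in bond order on average. The blind forecast that the transition state would be early does not hold: the transition state is central. At the transition state, C4-S6 is less advanced than C2-O9, and along the path C2-O9 changes before C4-S6. Of the stretching of the two forming and breaking bonds in the imaginary mode, C2-O9 makes up 83%. The path has a single stage.

That leaves the energy. What follows is electronic energy at ωB97M-V/def2-TZVP on geometries from B3LYP-D3(BJ)/def2-SVP in the gas phase wherever nothing else is named, with each barrier counted from the minimum at the reactant end of the path. For the whole step the calculation arrives at a reaction energy in electronic energy between the minima at the two ends of the path at ωB97M-V/def2-TZVP//B3LYP-D3(BJ)/def2-SVP in the gas phase that comes to -12.1 kcal/mol. The climb to the transition state comes out as a 34.8 kcal/mol barrier in electronic energy above the minimum at the reactant end of the path at ωB97M-V/def2-TZVP//B3LYP-D3(BJ)/def2-SVP in the gas phase. The blind forecast of 28.0 kcal/mol for the barrier in electronic energy above the minimum at the reactant end of the path at ωB97M-V/def2-TZVP//B3LYP-D3(BJ)/def2-SVP in the gas phase was 6.8 kcal/mol too low.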